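What the forecaster could see was the drawn reaction, the list of bonds that change, the level, the medium and the question asked; what it could not see was any number of the calculation. The reaction as drawn is `CO[C@@H:3]1[CH:7]=[C:5](c2ccccn2)[C:9]1=O>>CO/[CH:3]=[CH:7]/[C:5](c1ccccn1)=[C:9]=O`. The step drawn here, read from left to right, is an electrocyclic ring opening of a cyclobutenone to a vinylketene. On the left stands a four-membered ring. Its atoms in order are C3, C7, C5 and C9. C3 bears a hydrogen and the methoxy group, C7 a hydrogen, C5 the pyridyl group, and C9 the carbonyl oxygen. Reading across to the right, C9-C3 breaks, C7-C3 and C9-C5 each rise to a double bond, and C5-C7 drops to a single bond.

The forecaster thought that the conjugated ketene would provide a pull toward the product. The forecaster reasoned that the methoxy group on C3 would ease the opening, because C3 should take on partial positive character as the bond stretched and the oxygen lone pair should offset that character. The pyridyl group on C5 should likewise ease the step through conjugation with the developing ketene. The methoxy group was expected to rotate outward, and no penalty from inward rotation should apply. The forecaster inferred its barrier from these effects.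

For the geometry, the forecaster pictured a transition state with C9-C3 stretched and the ring torsion begun but incomplete. It reasoned that a reactant high in energy and an appreciably exothermic opening should make the transition state resemble the reactant more than the open ketene. The forecaster concluded that the transition state would be early and not central.

In the calculation, the path runs in one stage. The natural place to begin is the distance across the breaking bond. The computed path opens at a C9-C3 distance of 1.58 Å at the reactant end of the path and reaches a C9-C3 distance of 2.07 Å at the transition state. The forecast of 2.02 Å for C9-C3 came out 0.05 Å too short, which counts as a hit.

The next question concerns how far each of the four bonds has travelled on the way to the saddle region. For these changes, by bond order is meant the Wiberg bond order in the IAO basis, by charge the IAO charge, at B3LYP-D3(BJ)/def2-SVP. The optimised structure has C9-C3 with a bond order of 0.42 at the transition state and C9-C5 with a bond order of 1.28. Beside these stand C7-C3 with a bond order of 1.29 and C5-C7 with a bond order of 1.37. C9-C3 has made 55% of its change in bond order. The blind forecast that the transition state would be early does not hold: this is a central transition state.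

The energies remain to be taken up. For all of them, energies are given in electronic energy at ωB97X-D/def2-TZVP//B3LYP-D3(BJ)/def2-SVP in the gas phase, unless something else is named, and a barrier is counted from the minimum at the reactant end of the path. The overall balance of the opening comes to a -2.3 kcal/mol reaction energy in electronic energy between the minima at the two ends of the path at ωB97X-D/def2-TZVP//B3LYP-D3(BJ)/def2-SVP in the gas phase.

Four continuum treatments of the surroundings come next. Going from the gas phase to a conductor-like polarizable continuum model of acetonitrile at B3LYP-D3(BJ)/def2-SVP, in electronic energy, moves the barrier, counted from the reactant at its lowest located minimum, by 0.0 kcal/mol, which counts as about the same. Going from the gas phase to the SMD (solvation model based on density) continuum model of acetonitrile at B3LYP-D3(BJ)/def2-SVP, in electronic energy, moves the barrier, counted from the reactant at its lowest located minimum, by 0.2 kcal/mol, which counts as about the same. For the second solvent, going from the gas phase to a conductor-like polarizable continuum model of toluene at B3LYP-D3(BJ)/def2-SVP, in electronic energy, moves the barrier, counted from the reactant at its lowest located minimum, by 0.0 kcal/mol, which counts as about the same. With its other treatment, going from the gas phase to the SMD (solvation model based on density) continuum model of toluene at B3LYP-D3(BJ)/def2-SVP, in electronic energy, moves the barrier, counted from the reactant at its lowest located minimum, by 0.4 kcal/mol, which counts as about the same.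

The height of the climb itself is the final question, taken across five combinations of functional and basis set. The barrier in electronic energy above the minimum at the reactant end of the path in the gas phase, always with the saddle point and the minima on both sides as optimised at B3LYP-D3(BJ)/def2-SVP, comes to 20.7 kcal/mol at B3LYP-D3(BJ)/def2-SVP, 19.6 kcal/mol at B3LYP-D3(BJ)/def2-TZVP, 25.0 kcal/mol at ωB97X-D/6-311+G(d,p), 25.6 kcal/mol at ωB97X-D/def2-SVP and 24.4 kcal/mol at ωB97X-D/def2-TZVP. The blind forecast of 28.0 kcal/mol for the barrier in electronic energy above the minimum at the reactant end of the path at ωB97X-D/def2-TZVP//B3LYP-D3(BJ)/def2-SVP in the gas phase came out 3.6 kcal/mol too high.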